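I start with the drawing: `C[C:2](=[S:5])[O:4][c:9]1cccc(-c2cc(F)cc(F)c2)c1>>C[C:2]([S:5][c:9]1cccc(-c2cc(F)cc(F)c2)c1)=[O:4]`. C2 carries a methyl group, a double bond to S5 and a single bond to O4. O4 links C2 to C9. C9 is a carbon of a benzene ring. That ring bears, meta to C9, a second benzene ring with two fluorines on it. Now I compare the two sides. On the right, S5 is bonded to C9, and O4 has lost that partner. So C9-S5 forms and C9-O4 breaks. O4-C2 rises to a double bond, and C2-S5 drops to a single bond. The methyl group stays on C2, and both rings stay as they are.

The step drawn here, read from left to right, is a 1,3 shift of an aryl group from oxygen to sulfur in O-aryl thiono compounds.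

That settles what changes. Now I write down what is open. How high is the saddle point between the two sides? Is that one number or several? How far does it move as I change the kind of energy? And where does the step end?

I need an energy now. The setting, unless another is named: electronic energy, ωB97M-V/def2-TZVP//B3LYP-D3(BJ)/def2-SVP, the gas phase, with a barrier measured from the reactant at its lowest located minimum.

I begin with the bare electronic energy. The calculation places the saddle point at a barrier of 43.5 kcal/mol above the reactant at its lowest located minimum, in electronic energy at ωB97M-V/def2-TZVP//B3LYP-D3(BJ)/def2-SVP in the gas phase.

Zero-point energy is my next stop. With it, the same saddle point stands at a barrier of 41.7 kcal/mol above the reactant at its lowest located minimum, in electronic energy with zero-point energy at ωB97M-V/def2-TZVP//B3LYP-D3(BJ)/def2-SVP in the gas phase. For the correction alone, going from electronic energy to electronic energy with zero-point energy at B3LYP-D3(BJ)/def2-SVP in the gas phase lowers the barrier, counted from the reactant at its lowest located minimum, by 1.8 kcal/mol.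

The enthalpy of activation is the heat taken up at constant pressure in going from the reactant to the transition state. For this step the climb comes out as a barrier of 41.7 kcal/mol above the reactant at its lowest located minimum, in enthalpy at ωB97M-V/def2-TZVP//B3LYP-D3(BJ)/def2-SVP in the gas phase.

I move on to free energy, with every mode harmonic. The saddle point now stands at a barrier of 41.8 kcal/mol above the reactant at its lowest located minimum, in free energy (harmonic, 1 atm) at ωB97M-V/def2-TZVP//B3LYP-D3(BJ)/def2-SVP in the gas phase. For the correction alone, going from electronic energy to free energy (harmonic, 1 atm) at B3LYP-D3(BJ)/def2-SVP in the gas phase lowers the barrier, counted from the reactant at its lowest located minimum, by 1.7 kcal/mol.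

I turn to the low modes. Treated after Grimme, they give a barrier of 41.7 kcal/mol above the reactant at its lowest located minimum, in free energy (low modes after Grimme, 1 atm) at ωB97M-V/def2-TZVP//B3LYP-D3(BJ)/def2-SVP in the gas phase. For this correction, going from electronic energy to free energy (low modes after Grimme, 1 atm) at B3LYP-D3(BJ)/def2-SVP in the gas phase lowers the barrier, counted from the reactant at its lowest located minimum, by 1.8 kcal/mol.

The standard state is my last switch. The harmonic treatment then comes to a barrier of 41.8 kcal/mol above the reactant at its lowest located minimum, in free energy (harmonic, 1 M) at ωB97M-V/def2-TZVP//B3LYP-D3(BJ)/def2-SVP in the gas phase. The treatment after Grimme arrives at a barrier of 41.7 kcal/mol above the reactant at its lowest located minimum, in free energy (low modes after Grimme, 1 M) at ωB97M-V/def2-TZVP//B3LYP-D3(BJ)/def2-SVP in the gas phase.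

That leaves the end of the path. The step has a reaction energy of -11.9 kcal/mol between the minima at the two ends of the path, in electronic energy at ωB97M-V/def2-TZVP//B3LYP-D3(BJ)/def2-SVP in the gas phase. It also has a reaction energy of -10.6 kcal/mol between the minima at the two ends of the path, in electronic energy at B3LYP-D3(BJ)/def2-SVP in the gas phase.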